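`[H]/[N:7]=[N:8]\OC.C[CH:4](C)[CH3:5]`

Notes to self on one step. Start with what sits where. On one partner N8 carries a methoxy group through its oxygen, and N7, doubly bonded to N8, carries a single hydrogen. On the other, C4 carries two methyl groups and H4, and it is joined to C5, a methyl carbon with H5 among its three hydrogens. So H4 is a tertiary hydrogen and H5 a primary one, on neighbouring carbons. Written out, the step is `[H]/[N:7]=[N:8]\OC.C[CH:4](C)[CH3:5]>>C[C:4](C)=[CH2:5].CO[NH:8][NH2:7]`.

Read across the arrow: H4 ends on N8 and H5 ends on N7. H4-N8 and H5-N7 form; C4-H4 and C5-H5 break. C4-C5 rises to a double bond, and N8-N7 drops to a single bond. On the right stand a carbon-carbon double bond with the two methyl groups still on C4, and a chain in which N8 keeps the methoxy group and N7 carries two hydrogens. Neither side has a formal charge anywhere. At the transition state the reacting atoms form a ring of six atoms, running C4, C5, H5, N7, N8, H4 and back to C4.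

Now for what one would expect from these structures alone. The forecaster reasoned that the cyclic transition state would have to stretch two carbon-hydrogen bonds at once. It inferred a value for the barrier from that. It expected the two transfers to run out of step. The forecaster reasoned that the tertiary C4-H4 would be much weaker than the primary C5-H5. It reasoned that the methoxy group on N8 would make N8 the readier acceptor of a hydrogen from the tertiary carbon. So H4-N8 should form ahead of the C5-H5 cleavage, with H5 moving to N7 only then. It judged that a step close to thermoneutral with both transfers in progress should have its transition state central on the path. It expected a single transition state and no hidden intermediate, so the path should run in one stage.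

Now follow the path itself, from the reactant end to the product end. What follows is electronic energy at B3LYP-D3(BJ)/def2-SVP in the gas phase wherever nothing else is named, with each barrier counted from the complex of the two partners. By bond order is meant the Wiberg bond order in the IAO basis, by charge the IAO charge. Where on the path does the transition state sit? The transition state lies at 63% of the stretch of the path in which the bonds change. Four bonds are the ones to read at that geometry: the two on H4 and the two on H5. At 63% of the stretch of the path in which the bonds change the electronic energy at B3LYP-D3(BJ)/def2-SVP in the gas phase is 50.6 kcal/mol above the complex of the two partners, with H4-N8 at 1.23 Å (bond order 0.56), H5-N7 at 1.28 Å (0.48), C4-H4 at 1.43 Å (0.35), C5-H5 at 1.37 Å (0.45). Taken as the climb of the step, the saddle point gives a barrier of 50.6 kcal/mol in electronic energy above the complex of the two partners at B3LYP-D3(BJ)/def2-SVP in the gas phase. Beside it stands a barrier of 59.6 kcal/mol in electronic energy above the complex of the two partners at ωB97M-V/def2-TZVP//B3LYP-D3(BJ)/def2-SVP in the gas phase. For the height, the blind forecast of 48.0 kcal/mol for the barrier in electronic energy above the complex of the two partners at B3LYP-D3(BJ)/def2-SVP in the gas phase lies 2.6 kcal/mol under the calculated value. The blind forecast that the transition state would be central holds: judged by how far the bond changes have come, the transition state is central.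

Next question: do the bonds change together or one after the other? Take the two forming bonds, then the two breaking ones. Along the path H4-N8 and H5-N7 change together, and along the path C4-H4 and C5-H5 change together. Now the two bonds around each hydrogen. Around H4, C4-H4 reaches half of its change at 59% of the stretch of the path in which the bonds change, and H4-N8 reaches half of its change at 59% of that stretch. Around H5, C5-H5 reaches half of its change at 62% of that stretch, and H5-N7 reaches half of its change at 62% of that stretch. C4-H4 and H4-N8 are about equally far along at the transition state. On the sequence across the two hydrogens, the blind forecast that H4-N8 would change before C5-H5 along the path stays open: the calculation does not settle it. The forecast that the path would run in one stage holds: the path runs in one stage.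

That leaves the stretch beyond the saddle point. The same four bonds are worth one more look on that side. At 97% of the stretch of the path in which the bonds change the electronic energy at B3LYP-D3(BJ)/def2-SVP in the gas phase is 31.3 kcal/mol above the complex of the two partners, with H4-N8 at 1.05 Å (bond order 0.86), H5-N7 at 1.05 Å (0.83), C4-H4 at 1.88 Å (0.05), C5-H5 at 1.78 Å (0.09). The point at 97% of that stretch is not the path's end: its energy stands 16.6 kcal/mol above the minimum at the product end of the path. The calculation gives a reaction energy of 14.7 kcal/mol in electronic energy between the minima at the two ends of the path at B3LYP-D3(BJ)/def2-SVP in the gas phase. At this level, and between these minima, the step is more uphill than the forecaster's guess of close to thermoneutral.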